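What changes in `CC(C)C[N+:6]([BH-:3](C)C)=[CH2:2]>>CC(C)C[N:6]([B:3](C)C)[CH3:2]`, and what barrier does the step have?

The bond to make is H3-C2, and the bond to break is B3-H3. As drawn, from left to right, this step is a hydride shift from boron to carbon in the Lewis adduct of a borane and an imine. The step starts from the Lewis adduct of the borane and the imine, and the B-N bond stays; the saddle point and the path are computed here for that adduct alone, in the gas phase.

In the reactant, B3 carries two methyl groups and H3 beside its bond to N6, and it bears the formal negative charge. N6 bears the formal positive charge; it carries an isobutyl group and is joined by a double bond to C2, a methylene carbon with two hydrogens of its own. C2-N6 drops to a single bond. In the product, C2 is a methyl carbon with the former H3 as its third hydrogen, N6 is formally neutral, and B3, also formally neutral, has three bonds.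

The two barriers are taken from the reactant at its lowest located minimum; one level serves throughout, B3LYP-D3(BJ)/def2-SVP in the gas phase, for geometries and harmonic frequencies too; in this class one molecule passes through the saddle point. Zero-point energy is what a molecule's vibrations keep at absolute zero; a barrier takes in its change from starting point to saddle point. A correction of -1.6 kcal/mol leads from this step's barrier of 28.0 kcal/mol in electronic energy to 26.4 kcal/mol with zero-point energy. With 108 of the class's steps counted the median correction is -1.4 kcal/mol; four in five range from -1.7 kcal/mol to -0.9 kcal/mol; the step told here lies inside that range. With only the electronic barrier of a further step in hand: take off 1.4 kcal/mol, keep 0.5 kcal/mol as margin; at least four of five counted steps lay inside. What the median correction gives here, 26.6 kcal/mol, misses the computed 26.4 kcal/mol by 0.2 kcal/mol: inside the margin.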